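In `CC(=O)[N-:2][N+:7](C)=[CH2:9]` the acetyl group sits directly on the reacting nitrogen N2, and the drawing places a formal negative charge on N2 and a formal positive charge on its neighbour N7. N7 carries a methyl group and a double bond to C9, a methylene end with two hydrogens and no other substituent. The other reactant, `O=[N+]([O-])[CH:5]=[CH2:8]`, is a two-carbon alkene: C5 bears the nitro group and one hydrogen, and C8 is a methylene end. Each reactant offers two reacting ends: N2 and C9, with N7 between them, on one side, and C5 and C8 on the other.

The product as drawn is `CC(=O)[N:2]1[N:7](C)[CH2:9][CH2:8][C@H:5]1[N+](=O)[O-]`. It holds a five-membered ring of two nitrogen atoms and three carbon atoms, and its one drawn stereocentre is the ring carbon that bears the nitro group. The formal charges on the two ring nitrogens are gone; those within the nitro group remain as drawn. Setting the two sides of the reaction against each other gives the pairing of the ends. C9-C8 forms and joins the methylene ends of the two reactants. N2-C5 forms and places the nitrogen with the acetyl group beside the carbon with the nitro group. C9-N7 drops to a single bond, which leaves N7 a neutral ring nitrogen with its methyl group. C8-C5 drops to a single bond as well. The nitrogen-nitrogen bond remains and becomes part of the ring. The transition state that connects the complex of the two reactants with this product has the exo shape. A drawing of this kind names the bonds that change and leaves open what the step costs in energy.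

Energies are electronic, at B3LYP-D3(BJ)/def2-SVP; the barrier is counted from the complex of the two partners; each number in a solvent rests on single points at the gas-phase geometries and is set against the gas phase; 0.5 kcal/mol or less counts as about the same. For this ring closure the calculation finds a barrier of 4.4 kcal/mol in the gas phase. With the conductor-like model, acetonitrile raises the barrier by 0.2 kcal/mol; toluene raises it by 0.1 kcal/mol: both count as about the same as in the gas phase. With SMD, acetonitrile lowers the barrier by 0.3 kcal/mol; toluene lowers it by 0.2 kcal/mol: both count as about the same as in the gas phase. Which of the two continuum models is used, the conductor-like one or SMD, moves the barrier by no more than 0.5 kcal/mol for either solvent. Charges are IAO charges. The labelled atoms are N2, N7 and C9 of the first reactant and C5 and C8 of the second, and at them C9-C8 forms, N2-C5 forms, C9-N7 drops to a single bond and C8-C5 drops to a single bond. The labelled atoms bear 0.11 e less charge, whatever its sign, at the transition state than at the reactant end of the path. Take 100 steps computed alike whose labelled atoms bear over 0.10 e less charge, signs aside, at the transition state: acetonitrile in the conductor-like model lowers the barrier in 31 of them, leaves it about the same in 36 and raises it in 33; this step is among the 36 with about the same barrier; in SMD acetonitrile leaves this step's barrier about the same.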